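`Brc1ccc([CH2:5][OH:7])cc1.C[CH:2]=[O:9]>>Brc1ccc([CH:5]=[O:7])cc1.C[CH2:2][OH:9]`

`Brc1ccc([CH2:5][OH:7])cc1.[CH2:2]=[O:9]>>Brc1ccc([CH:5]=[O:7])cc1.[OH:9][CH3:2]`

Taken from left to right as drawn, the one reaction is an uncatalysed transfer of two hydrogens from an alcohol to a carbonyl group and so is the other.

Same in the methyl member and the hydrogen member: the left-hand side holds a benzyl alcohol with bromine para to C5, where C5 bears O7 and H5, and O7 bears H7. Next to it on the left stands a carbonyl compound with the double bond C2-O9, acetaldehyde in the methyl member and formaldehyde in the hydrogen member. On the right-hand side of both stands the bromobenzaldehyde, with C5 as its carbonyl carbon. Beside it stands the alcohol made from the partner, ethanol in the methyl member and methanol in the hydrogen member. Two bonds are new on the right: H5-C2 forms, and H7-O9 forms. Two bonds are gone: H5-C5 breaks, and O7-H7 breaks. C5-O7 rises to a double bond, and C2-O9 drops to a single bond. The one group changed is the group on C2: a methyl group in the methyl member, a hydrogen in the hydrogen member. On each side it sits on C2 itself, an atom whose bonds change, in the molecule that holds O9.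

Lower means further towards the negative; at 1.0 kcal/mol or less apart, two reaction energies are too close to call; neither the kind of energy nor the level changes: each number is an electronic reaction energy at B3LYP-D3(BJ)/def2-SVP; both reaction energies are defined alike: the difference between the separate, relaxed molecules of the two sides, with the left-hand side subtracted; the same structures, those optimised in the gas phase, are used in both media.

For the reaction energy in the gas phase the calculation returns -3.2 kcal/mol for the methyl member and -8.7 kcal/mol for the hydrogen member, so that the hydrogen member lies 5.5 kcal/mol lower.

In a conductor-like polarizable continuum model of acetonitrile the reaction energy of the methyl member is -2.6 kcal/mol and that of the hydrogen member -8.8 kcal/mol; the difference comes to 6.2 kcal/mol, and the lower value belongs to the hydrogen member.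

The hydrogen member's reaction energy less the methyl member's equals the energy of an exchange on paper, in which the hydrogen member's reaction runs forwards and the methyl member's backwards.

As the medium changes, the methyl member's reaction energy shifts by +0.6 kcal/mol, the hydrogen member's by -0.1 kcal/mol; the difference between the two changes by 0.7 kcal/mol, from -5.5 kcal/mol to -6.2 kcal/mol.

From 215 reactions of this class 242 pairs were formed and counted: one reaction energy shifts by 0.8 kcal/mol and a pair's difference by 0.5 kcal/mol (median sizes); in eight pairs out of ten the difference changes by 1.1 kcal/mol at most; of 153 pairs with a lower member in the gas phase, that member is still the lower in the conductor-like model of acetonitrile in 143, the other one in none, and the call is too close in 10; this pair is part of that count.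

In the case of one more pair from this class, carry the difference in the gas phase over unchanged; eight times out of ten the difference in the conductor-like model of acetonitrile lies within 1.1 kcal/mol of that; the ranking is kept in 143 of 153 ranked pairs; the 0.5 kcal/mol of a difference compares with 0.8 kcal/mol for a reaction energy on its own: larger, though not double; the accuracy of the continuum model is not what these counts test.

This pair's own difference changes by 0.7 kcal/mol between the two settings, within the rule's 1.1 kcal/mol; and the hydrogen member keeps the lower reaction energy from the gas phase to the conductor-like model of acetonitrile.

How often such an estimate holds was counted on some computed cases of the class; for further cases it may hold less often.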